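Trust no arrow until it has been checked atom by atom. Begin at the reactant end of the path, with every bond as drawn: `O=C(O)[N:6]([N:4]=[C:3]=O)[NH2:7]>>O=C(O)/[N:6]=[N:4]/[C:3](=O)[NH2:7]`. On the left, N6 carries three neighbours: the amino nitrogen N7, the carbon of a carboxylic acid group, and N4. N4 in turn is doubly bonded to C3, and C3 is doubly bonded to an oxygen, which gives an isocyanate group. On the right, N7 stands on C3, which now holds its oxygen as a carbonyl group, and N6 and N4 are joined by a double bond. The carboxylic acid group stays on N6 on both sides of the arrow. Count the atoms: every one on the left reappears on the right, so this is one molecule rearranging, with no partner and nothing lost.

Then the ledger. C3-N7 forms. N7-N6 breaks. C3-N4 drops to a single bond. N6-N4 rises to a double bond. The amino group thus travels from one end of the chain N6, N4, C3 to the other, and the reacting atoms form a ring of four atoms at the transition state.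

What that move costs lies outside the drawing, and a sceptic wants figures with their terms spelled out. For all that comes, energies are given in electronic energy at B3LYP-D3(BJ)/def2-SVP in the gas phase, unless something else is named, and a barrier is counted from the minimum at the reactant end of the path. Charges are IAO charges and bond orders are Wiberg bond orders in the IAO basis. The path has a single stage.

Name the atoms at stake: C3, N7 and N6. How far apart are they partway along the path? At 24% of the stretch of the path in which the bonds change the electronic energy at B3LYP-D3(BJ)/def2-SVP in the gas phase is 28.8 kcal/mol above the minimum at the reactant end of the path, with C3-N7 at 1.80 Å (bond order 0.42), N7-N6 at 1.47 Å (0.98).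

Keep watching N7, the atom that changes neighbours, and N4, the atom between N6 and C3. Where on that stretch does the transition state lie? The transition state lies at 53% of the stretch of the path in which the bonds change. By bond order, how far through the change does the transition state stand? The two forming and breaking bonds have made 52% of their change in bond order at the transition state, on average: by that measure (under 40% early, over 60% late) it is central; where it lies on the way, in per cent of the stretch, is another measure. And how high is the barrier on which all of this rests? The calculation gives a 51.6 kcal/mol barrier in electronic energy above the minimum at the reactant end of the path at B3LYP-D3(BJ)/def2-SVP in the gas phase, with a 50.2 kcal/mol barrier in electronic energy above the minimum at the reactant end of the path at ωB97M-V/def2-TZVP//B3LYP-D3(BJ)/def2-SVP in the gas phase right beside it. And what do C3-N7 and N7-N6 measure at the transition state? At 53% of the stretch of the path in which the bonds change the electronic energy at B3LYP-D3(BJ)/def2-SVP in the gas phase is 51.6 kcal/mol above the minimum at the reactant end of the path, with C3-N7 at 1.57 Å (bond order 0.79), N7-N6 at 1.84 Å (0.62).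

The point at 53% of that stretch is not the path's end: its energy stands 65.4 kcal/mol above the minimum at the product end of the path. The step as a whole has a reaction energy in electronic energy between the minima at the two ends of the path at B3LYP-D3(BJ)/def2-SVP in the gas phase that comes to -13.8 kcal/mol.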